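Student: In `C1C[C:5](=[O+:4][O-:1])C1.CC(=O)OCC[SH:2]>>CC(=O)OCC[S:2][C:5]1([O:4][OH:1])CCC1`, which bonds change, and how does the step run?

Tutor: Start with the bonds. C5-S2 forms, O1-H2 forms and S2-H2 breaks, and C5-O4 drops to a single bond. As drawn, from left to right, this step is an addition of the S-H bond of a single thiol molecule across a carbonyl oxide, computed in the gas phase. Partner A is `[O-:1][O+:4]=[C:5]1CCC1`, which bears O1, O4 and C5, and partner B is `CC(=O)OCC[SH:2]`, which bears S2 and H2. Partner A has a four-membered carbon ring. C5 belongs to that ring, O4 on it bears a formal positive charge, and O1 at the end bears a formal negative one. In partner B, S2 holds H2, and an ester group stands two carbons away from S2. Three questions are open now. What does the transition state look like? Which partner gives electrons? How high is the climb?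

By bond order is meant the Wiberg bond order in the IAO basis, by charge the IAO charge, at B3LYP-D3(BJ)/def2-SVP. How long are the bonds at the saddle point? The optimised structure has C5-S2 at 2.62 Å and O1-H2 at 1.63 Å and S2-H2 at 1.44 Å at the transition state. For comparison, the path opens with S2-H2 at 1.37 Å at the reactant end of the path. It ends with C5-S2 at 1.84 Å at the product end of the path and O1-H2 at 0.98 Å.

How far has each bond come? C5-S2 has covered 24% of the way to its product bond order at the transition state, O1-H2 has covered 18% of the way to its product bond order, and S2-H2 has covered 16% of the way to its product bond order. On average the three forming and breaking bonds stand at 20% of their change in bond order, and the saddle point is early. What of H2, passing from S2 to O1? Along the path O1-H2 and S2-H2 change together, and O1-H2 and S2-H2 are about equally far along at the transition state. Along the path the bonds change in one stage.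

Now the electrons. Partner B has given up 0.05 e of charge at the transition state, and partner A has taken up 0.05 e of charge at the transition state. Among the frontier orbitals, the gap from the HOMO of partner A to the LUMO of partner B at B3LYP-D3(BJ)/def2-SVP, 6.0 eV, is larger than the gap from the HOMO of partner B to the LUMO of partner A at B3LYP-D3(BJ)/def2-SVP, 4.6 eV.

What does bending each partner into shape cost? Unless something else is named, an energy here is an electronic energy with zero-point energy at M06-2X/def2-TZVP on geometries from B3LYP-D3(BJ)/def2-SVP in the gas phase and a barrier is counted from the complex of the two partners. In the calculation, the electronic distortion energy of partner A at B3LYP-D3(BJ)/def2-SVP in the gas phase, 7.6 kcal/mol, is larger than that of partner B, 2.5 kcal/mol. Against this cost stands an electronic interaction energy of -25.8 kcal/mol between the two distorted partners at the transition state at B3LYP-D3(BJ)/def2-SVP in the gas phase.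

How high is the climb over the saddle point? The calculation gives a barrier that comes to 4.0 kcal/mol above the complex of the two partners, in electronic energy with zero-point energy at M06-2X/def2-TZVP//B3LYP-D3(BJ)/def2-SVP in the gas phase. And where does the step end? The path closes with a reaction energy that comes to -38.7 kcal/mol between the minima at the two ends of the path, in electronic energy with zero-point energy at M06-2X/def2-TZVP//B3LYP-D3(BJ)/def2-SVP in the gas phase.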